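Start with the groups on the reacting atoms, and keep the reaction in front of you: `C[Si](C)(C)[CH:3]=[N+:1]=[N-:4].FC(F)(F)[C:6]#[CH:8]>>C[Si](C)(C)[C@@H:3]1[N:1]=[N:4][CH:8]=[C:6]1C(F)(F)F`. The step drawn here, read from left to right, is a 1,3-dipolar cycloaddition of a diazo compound to an alkyne.

What sits on C3, the carbon of the diazo compound? You find a trimethylsilyl group, joined through its silicon, and one hydrogen. From C3 the chain runs on to N1, the central nitrogen, which carries the formal plus charge, and then to N4, the end nitrogen, which carries the formal minus charge and bears no substituent. And the alkyne? You can tell its two carbons apart at a glance: C6 bears a trifluoromethyl group, and C8 bears a hydrogen.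

Which bonds have to change? Two bonds form. C3-C6 joins the carbon with the silyl group to the carbon with the trifluoromethyl group, and N4-C8 joins the end nitrogen to the carbon with the hydrogen. At the saddle point the reacting atoms C3, N1, N4, C8 and C6 form a ring of five atoms. C3-N1 drops to a single bond. C6-C8, a triple bond as drawn in the alkyne, is a double bond in the product. N1-N4 is drawn as a double bond on both sides of the arrow.

What is new in the product? You now have a five-membered ring, closed by the new bonds C3-C6 and N4-C8, and it carries no formal charges. C3 bears the trimethylsilyl group, its hydrogen, N1 and C6, and it is drawn as a stereocentre.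

Geometries from B3LYP-D3(BJ)/def2-SVP; on them electronic energies in the gas phase, barriers from the separated molecules. At B3LYP/def2-SVP this step's barrier is 13.6 kcal/mol, at B3LYP-D3(BJ)/def2-SVP 5.3 kcal/mol: a move by -8.3 kcal/mol. Among the 226 steps of its class computed alike the median move is -7.9 kcal/mol; between -9.7 kcal/mol and -6.2 kcal/mol lie eight of ten: this step lies inside that span. A next step of this class computed alike: its barrier at B3LYP/def2-SVP plus the class's median, give or take 1.8 kcal/mol, is what to expect at B3LYP-D3(BJ)/def2-SVP: it held in eight of ten or more of these steps. Tried on this step: 5.7 kcal/mol expected, 5.3 kcal/mol found at B3LYP-D3(BJ)/def2-SVP: off by 0.4 kcal/mol, inside the allowance.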